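One group differs between the two reactants: `C[C:9](=O)[C:5](O)(O)[CH:6]=[O:7]` carries a methyl group on C9 where `O=CC(O)(O)C=O` carries a hydrogen, and nothing else is changed. What has to be known at the outset is where that group sits relative to the reacting atoms. The labelled reactions are `C[C:9](=O)[C:5](O)(O)[CH:6]=[O:7]>>C[C:9](=O)[O:7][CH:6]=[C:5](O)O` for the methyl member and `O=[CH:9][C:5](O)(O)[CH:6]=[O:7]>>O=[CH:9][O:7][CH:6]=[C:5](O)O` for the hydrogen member. In both, C5-C9 breaks, C9-O7 forms, C5-C6 rises to a double bond and C6-O7 drops to a single bond. At the transition state the reacting atoms form a ring of four atoms. The varied group stands on C9 itself, the atom that loses one bond and gains another.

Three things are open. Does the change touch the barrier, and by how much? Does it alter the C9-O7 bond that forms, the C5-C9 bond that breaks, or both? Where does each path end?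

The energies need a stated footing: the level is ωB97M-V/def2-TZVP//B3LYP-D3(BJ)/def2-SVP in the gas phase and the energies are given in electronic energy, unless something else is named; a barrier is counted from the minimum at the reactant end of the path. In the calculation, going from the hydrogen member to the methyl member raises the barrier in electronic energy above the minimum at the reactant end of the path at ωB97M-V/def2-TZVP//B3LYP-D3(BJ)/def2-SVP in the gas phase by 5.8 kcal/mol, from 50.0 kcal/mol to 55.8 kcal/mol.

A number for the barrier leaves open what happens at the transition state of each member. To judge how far a bond has come, a scale is needed: the bond orders are of Wiberg's kind, in the IAO basis, at B3LYP-D3(BJ)/def2-SVP. The new bond at C9 comes up for inspection: how long is C9-O7 in each member, and what share of its change has each bond made? Set side by side, the two members are about the same in the C9-O7 distance, the share of its change in bond order that C9-O7 has made and the share of its change in bond order that C5-C9 has made, all at the transition state. Within each member, which of the two bonds has moved further? C5-C9 is further along than C9-O7 at the transition state of the methyl member, and at the transition state of the hydrogen member, C5-C9 is further along than C9-O7.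

That leaves the length of the breaking bond, the one that joins the varied carbon to C5. What does the optimised structure of each member have for it? C5-C9 at the transition state of the hydrogen member, 2.40 Å, is shorter than that bond at the transition state of the methyl member, 2.52 Å.

Where does each path end, relative to its start? The reaction energy in electronic energy between the minima at the two ends of the path at ωB97M-V/def2-TZVP//B3LYP-D3(BJ)/def2-SVP in the gas phase for the hydrogen member, -1.9 kcal/mol, is lower than that for the methyl member, 0.7 kcal/mol.

Does the C5-C9 distance at the transition state go along with the barrier in this pair?

In this pair the lower barrier in electronic energy above the minimum at the reactant end of the path at ωB97M-V/def2-TZVP//B3LYP-D3(BJ)/def2-SVP in the gas phase goes with the shorter C5-C9 distance at the transition state.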